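The forecaster had only the drawn structures, the bonds that change, and the method and medium; no energy, length or bond order from the calculation was in view. The reactant is `[H]/N=[C:2]1\[C-:7](C)[CH2:4][NH2+:1]1`, a four-membered ring made of N1, C2, C7 and C4. N1 carries a formal positive charge and two hydrogens, C7 carries a formal negative charge and a methyl group, and C2 bears an imine nitrogen outside the ring. The product is `[H]/N=[C:2](\[C:7](C)=[CH2:4])[NH2:1]`, an open chain without formal charges. Between the two drawings N1-C4 breaks, and C7-C4 rises to a double bond.

The forecaster reasoned that the electron pair on C7 was well placed to push N1 off C4. It reasoned that N1 should leave easily, since it would become a neutral amino group. The forecaster thought the small ring would need only a short stretch of N1-C4 before it opened. It also argued that cancelling two separated charges should be worth a great deal in a medium that would do nothing to support them, and that the new double bond would gain from standing next to C2. With so much to be won, the forecaster expected a transition state close to the reactant in shape. It expected a low barrier to go with that, and a bond to N1 stretched only somewhat beyond its normal single-bond length.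

The saddle point and the energies are the RGD1 data set's: electronic energies at B3LYP-D3/TZVP in the gas phase, each side as the set optimised it. The set assigned the saddle point to this reaction with a trained classifier and reports no path followed from it at a DFT level. Bond orders (Wiberg, IAO basis) and IAO charges are ours, at B3LYP-D3(BJ)/def2-SVP on the set's geometries.

The bond that breaks comes up for inspection at once. The optimised saddle point has N1-C4 at 1.85 Å at the transition state, and the forecast of 1.95 Å for N1-C4 was 0.10 Å too long, which counts as a hit.

The bond orders around the ring of four reacting atoms tell how the electrons are shared there. The analysis shows N1-C4 with a bond order of 0.62 and C7-C4 with a bond order of 1.26. The two other ring bonds, which are drawn single on both sides, appear as C2-C7 with a bond order of 1.30 and C2-N1 with a bond order of 0.89. On the share of the change: N1-C4 has made 35% of its change in bond order. As for where the saddle point sits between the two sides, the blind forecast that the transition state would be early holds: the saddle point is early.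

Now the energies. For the opening as a whole the calculation gives a reaction energy of -54.2 kcal/mol. Closing the ring again from the open amidine means facing a 66.0 kcal/mol reverse barrier above the product. In the forward direction the ring has a barrier of 11.9 kcal/mol above the reactant; the blind forecast of 7.0 kcal/mol for the barrier was 4.9 kcal/mol too low.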